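Question: in `COC(=O)C[C:4]#[N+:5][S-:9].COC(=O)[C:7]#[N:3]>>COC(=O)C[c:4]1[n:5][s:9][c:7](C(=O)OC)[n:3]1`, which bonds have to be made and which broken, and how does this step stand within its class?

The step drawn here, read from left to right, is a 1,3-dipolar cycloaddition of a nitrile sulfide to a cyano group.

C4-N3 and S9-C7 are the bonds to be made, and neither exists on the reactant side. No bond is broken outright: C4-N5 and N3-C7, both drawn triple on the reactant side, are bonds of the new ring on the product side. The first reactant, `COC(=O)C[C:4]#[N+:5][S-:9]`, is a nitrile sulfide. In it, C4 is triply bonded to N5, which bears a formal positive charge, and N5 is singly bonded to S9, which bears a formal negative charge. C4 also carries a methylene group, and that methylene group bears a methyl ester group. The second reactant, `COC(=O)[C:7]#[N:3]`, is methyl cyanoformate. In it, C7 is triply bonded to N3, and a methyl ester group stands directly on C7. N3 carries no substituent. The product, `COC(=O)C[c:4]1[n:5][s:9][c:7](C(=O)OC)[n:3]1`, is a thiadiazole, with C4, N5, S9, C7 and N3 as the atoms of a five-membered ring, and it is drawn with no formal charges.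

Both levels are run on one set of geometries, from B3LYP-D3(BJ)/def2-SVP; by reaction energy is meant the difference between the separate, relaxed molecules of the two sides; all energies are electronic energies in the gas phase. This step's reaction energy reads -59.8 kcal/mol at B3LYP-D3(BJ)/def2-SVP and -65.6 kcal/mol at ωB97M-V/def2-TZVP, a shift of -5.8 kcal/mol. Within the class, over 68 counted steps, the shift has its median at -6.1 kcal/mol; -7.8 kcal/mol to -3.8 kcal/mol holds eight of ten; among those counted, this step lies inside that span. With a further step of this class in hand, take 6.1 kcal/mol off its reaction energy at B3LYP-D3(BJ)/def2-SVP to estimate the one at ωB97M-V/def2-TZVP; 2.3 kcal/mol is the margin, that span's farthest reach from its median; that margin is on the change of level alone. On this step: -59.8 kcal/mol less 6.1 kcal/mol gives -65.9 kcal/mol, against -65.6 kcal/mol at ωB97M-V/def2-TZVP; the difference, 0.3 kcal/mol, is inside the margin; if the 6.1 kcal/mol is left out, the gap comes to 5.8 kcal/mol.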